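Groups at the reacting atoms first, as drawn: `[H]/[N:4]=[CH:6]/[CH:3]1C(C)(N)N[C:1]1=O>>CC1(N)N[C:1](=O)[NH:4][CH:6]=[CH:3]1` has a carbonyl oxygen on C1 and an imine unit, C6 and N4, attached to C3. In this step a carbon-nitrogen bond forms, a carbon-carbon bond breaks, a carbon-carbon single bond becomes a double bond and a carbon-nitrogen double bond becomes a single bond; the steps of its class, steps that start from one molecule, taken from a public data set and computed anew, all share this pattern of bonds between the same elements. Of a structure only the changing bonds, and which of them have an atom in common, decide on membership; 10 non-hydrogen atoms is the largest member's size.

The reactant `[H]/[N:4]=[CH:6]/[CH:3]1[C:1](=O)NC1(C)N` is a four-membered lactam, and its ring runs through C1, the ring nitrogen, a quaternary carbon and C3. That quaternary carbon carries a methyl group and an amino group and is bonded to C3. Besides the carbonyl oxygen, C1 carries the ring nitrogen and C3. C3 bears one hydrogen and the side chain through C6; C6 bears one hydrogen, and N4 at the end of that chain bears one hydrogen too. Now the changes: the imine nitrogen reaches the carbonyl carbon, and N4-C1 forms. C1-C3 breaks and the four-membered ring opens. C3-C6 rises to a double bond, and N4-C6 drops to a single bond. At the saddle point, N4, C6, C3 and C1 form a ring of four atoms. The product `CC1(N)[CH:3]=[CH:6][NH:4][C:1](=O)N1` is a six-membered ring in which C1 bears the oxygen and two nitrogens, N4 and the original ring nitrogen, and a double bond joins C3 to C6.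

B3LYP-D3(BJ)/def2-SVP, gas phase, for energies, geometries and harmonic frequencies alike; in this class one molecule passes through the saddle point, and both barriers count from the minimum at the reactant end of the path. The zero-point energy is the vibrational energy left at absolute zero; the saddle point's share less the starting point's is added to the electronic barrier. This step's barrier is 47.1 kcal/mol in electronic energy and 45.4 kcal/mol with zero-point energy: a correction of -1.7 kcal/mol. 281 steps of the class are counted: their median correction is -2.1 kcal/mol, and four of five run from -3.2 kcal/mol to -1.4 kcal/mol; this step's correction lies inside that range. For a further step of the class: its electronic barrier less 2.1 kcal/mol, margin 1.1 kcal/mol: enough in at least four of five counted steps. What the median correction gives here, 45.0 kcal/mol, misses the computed 45.4 kcal/mol by 0.4 kcal/mol: inside the margin.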